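`C/[N+:1]([O-:4])=[CH:6]/c1cccc(C(F)(F)F)c1.FC(F)(F)[C:5]#[CH:8]`

Let us begin with what stays the same in both reactions. One partner is `C/[N+:1]([O-:4])=[CH:6]/c1cccc(C(F)(F)F)c1`, with the positive formal charge on N1, the negative one on O4, and a double bond between C6 and N1. The other partner always brings a triple bond between C5 and C8, and C8 carries a hydrogen. We draw one change for both, shown here for the first: `C/[N+:1]([O-:4])=[CH:6]/c1cccc(C(F)(F)F)c1.FC(F)(F)[C:5]#[CH:8]>>C[N:1]1[O:4][C:5](C(F)(F)F)=[CH:8][C@H:6]1c1cccc(C(F)(F)F)c1`. C6-C8 forms, O4-C5 forms, C5-C8 drops to a double bond, and C6-N1 drops to a single bond. The product holds a ring of five atoms.

What differs is one group. The trifluoromethyl group on C5 in `FC(F)(F)[C:5]#[CH:8]` is replaced by the methylthio group on C5 in `CS[C:5]#[CH:8]`. C5 is an atom that takes on a new bond, the one to O4, and the varied group sits directly on it.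

We write our questions on the board. How high is each barrier? How evenly do the two new bonds change? What charge sits on C5 and on C8 at each transition state?

For the energies we use one convention: the level is ωB97M-V/def2-TZVP//B3LYP-D3(BJ)/def2-SVP in the gas phase, the energies are given in electronic energy and a barrier is counted from the complex of the two partners, unless something else is named. In the calculation, going from the trifluoromethyl member to the methylthio member raises the barrier in electronic energy above the complex of the two partners at ωB97M-V/def2-TZVP//B3LYP-D3(BJ)/def2-SVP in the gas phase by 2.7 kcal/mol, from 15.6 kcal/mol to 18.3 kcal/mol.

Now we set the two transition states side by side. For the electronic description, bond orders are Wiberg bond orders in the IAO basis and charges are IAO charges, at B3LYP-D3(BJ)/def2-SVP. The computed structures tell us that the transition state is early in both members. Looking across the pair, the two members are about the same in the mean share of their change in bond order that the two forming bonds have made, the charge on C6 and the charge on O4, all at the transition state.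

How evenly do the bonds change in each member? The optimised structures tell us that the synchronicity at the transition state of the methylthio member, 0.86, is smaller than that at the transition state of the trifluoromethyl member, 0.97.

Where does each step end? Here the calculation has it that the reaction energy in electronic energy between the minima at the two ends of the path at ωB97M-V/def2-TZVP//B3LYP-D3(BJ)/def2-SVP in the gas phase for the methylthio member, -42.8 kcal/mol, is higher than that for the trifluoromethyl member, -45.9 kcal/mol.

Now to the bonds themselves. We ask about O4-C5, the bond that forms on the carbon holding the varied group. At that carbon, the charge on C5 at the transition state of the methylthio member, -0.15 e, is more negative than that at the transition state of the trifluoromethyl member, -0.05 e. Then we turn to C6-C8, whose end C8 is the neighbour of C5: the charge on C8 at the transition state of the trifluoromethyl member, -0.22 e, is more positive than that at the transition state of the methylthio member, -0.29 e.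

Does the charge on C8 go along with the barrier in this pair?

In this pair the lower barrier in electronic energy above the complex of the two partners at ωB97M-V/def2-TZVP//B3LYP-D3(BJ)/def2-SVP in the gas phase goes with the less negative charge on C8 at the transition state.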